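A first look at the structures starts from the drawing `CC1(C)[C@H](C(=O)O)N2C(=O)[C@@H](N3C(=O)[C@H](c4ccccc4)[N:7](CCC[CH2:1][Br:8])C3(C)C)[C@H]2[S@@+]1[O-]>>CC1(C)[C@H](C(=O)O)N2C(=O)[C@@H](N3C(=O)[C@H](c4ccccc4)[N+:7]4(CCC[CH2:1]4)C3(C)C)[C@H]2[S@@+]1[O-].[Br-:8]`. As drawn, the step is a ring closure in which an amine drives out bromide from its own chain. The forecaster thought of the charges to begin with: two neutral groups would become a cation and an anion within one molecule. The forecaster reasoned that nothing around the molecule would stabilise that separation of charge, and it argued that the barrier would carry the cost. The forecaster judged that closing a five-membered ring should cost little. It assumed that the approach angle at C1 would fall somewhat short of linear. The forecaster judged N7 a poor nucleophile for its class, because the gem-dimethyl carbon and the phenyl-bearing carbon would stand close to it and the nearby lactam carbonyl and aminal carbon should withdraw some electron density. The hydroxyl hydrogen of the acid might help the departing bromide if the chain folded suitably, but the forecaster judged that worth only partial credit. The forecaster reasoned that the ring and amide dipoles might offer some further stabilisation. The forecaster concluded that the favourable ring closure would have to be balanced against the poor nucleophile and the separated charges, and it committed to one figure for the barrier. The forecaster expected C1-Br8 to be substantially stretched at the saddle point, because bromide should be well developed as an anion. It reasoned that N7-C1 should be fairly short, and that the ring constraint and the neighbours of N7 would keep it a little longer than a fully formed ammonium bond.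

OrbMol v2 (a neural network potential) produced the coordinates and energies. Gas-phase free energy (298 K, 1 atm, Grimme's treatment of low modes) is meant, measured from the starting minimum, save where noted. For this ring closure the calculation shows a 32.7 kcal/mol barrier. The blind guess of 27.0 kcal/mol for the barrier lies 5.7 kcal/mol under the calculated value. The same ring closure carries a 19.6 kcal/mol reaction energy, between the two end minima, where the products remain together as an ion pair. Next comes the question of how far each bond has changed. The Wiberg bond orders were taken from GFN2-xTB. The saddle point carries a bond order of 0.36 for N7-C1 in the transition state and a bond order of 0.49 for C1-Br8. The new ring bond of the product has an N7-C1 distance of 1.54 Å at the path's end, and the optimised saddle point shows N7-C1 at 2.00 Å at the saddle. The guess of 2.03 Å for N7-C1 is 0.03 Å longer than the calculated value. On the side of the leaving group, the reactant has C1-Br8 at 1.95 Å in the path's first minimum, and the saddle point has a C1-Br8 separation of 2.59 Å in the transition state. The forecast of 2.58 Å for C1-Br8 is 0.01 Å shorter than the calculated value. The barrier comes from a single initial conformer. The potential mimics ωB97M-V in def2-TZVPD. The uphill reaction energy belongs to the gas phase. A polar solvent stabilises the ammonium and bromide ions, and there such a ring closure runs downhill.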